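Note to self: read the drawing before anything else. `CO[C@@H:5]1[C:7](=O)[CH:6]=[C:1]1O[Si](C)(C)C` is a four-membered ring with one ketone carbonyl and one ring double bond. C7 is the carbonyl carbon, joined to C5 and C6. C5 bears a methoxy group and one hydrogen. C6 bears one hydrogen and is double-bonded to C1. C1 bears the trimethylsiloxy group and closes the ring back to C5. The two oxygen substituents sit on neighbouring ring carbons, and the carbonyl carbon stands across the ring from C1.

The change as drawn is `CO[C@@H:5]1[C:7](=O)[CH:6]=[C:1]1O[Si](C)(C)C>>CO/[CH:5]=[C:1](/O[Si](C)(C)C)[CH:6]=[C:7]=O`. The ring opens at C7-C5, which breaks. C1-C5 rises to a double bond, C6-C1 drops to a single bond, and C7-C6 rises to a double bond. The carbonyl oxygen stays on C7, and C6, C7 and that oxygen form a ketene arm on C1.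

Both paths make these same changes from the same reactant. They part at the new double bond: the E-alkene path ends at `CO/[CH:5]=[C:1](\[CH:6]=[C:7]=O)O[Si](C)(C)C`, the Z-alkene path at `CO/[CH:5]=[C:1](/[CH:6]=[C:7]=O)O[Si](C)(C)C`. In the E-alkene the methoxy and siloxy groups stand on opposite sides of C1-C5, in the Z-alkene on the same side.

The forecaster reasoned that this is a conrotatory electrocyclic opening, with the two paths as the two senses of rotation at C5. It reasoned that the methoxy group would swing outward on the way to the Z-alkene and inward on the way to the E-alkene. The forecaster argued that a lone-pair donor on C5 should prefer outward rotation. Inward rotation was expected to force a filled-filled antibonding interaction with the electron-rich termini. The forecaster thought that the siloxy group on C1 would sharpen that penalty by raising the electron density at the termini. The forecaster judged that contact between the methoxy and siloxy groups in the outward mode would be a small penalty at the transition state. The forecaster expected that the Z-alkene path would have the lower barrier. The forecaster guessed a size for the gap as well.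

The level is ωB97M-V/def2-TZVP//B3LYP-D3(BJ)/def2-SVP in the gas phase and the energies are given in electronic energy, unless something else is named; a barrier is counted from the reactant at its lowest located minimum. For the two barriers, the blind forecast that the Z-alkene path would have the lower barrier holds: the barrier in electronic energy above the reactant at its lowest located minimum at ωB97M-V/def2-TZVP//B3LYP-D3(BJ)/def2-SVP in the gas phase on the E-alkene path, 38.7 kcal/mol, is higher than that on the Z-alkene path, 27.4 kcal/mol. The blind forecast of 8.0 kcal/mol for the gap by which the Z-alkene path would lie below the other, both barriers taken in electronic energy above the reactant at its lowest located minimum at ωB97M-V/def2-TZVP//B3LYP-D3(BJ)/def2-SVP in the gas phase, came out 3.3 kcal/mol too small.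

The Z-alkene path is favoured over the E-alkene path, of the paths computed, and the barrier in electronic energy above the reactant at its lowest located minimum at ωB97M-V/def2-TZVP//B3LYP-D3(BJ)/def2-SVP in the gas phase of the Z-alkene path lies 11.3 kcal/mol below that of the E-alkene path.

Next, the saddle points themselves. By bond order is meant the Wiberg bond order in the IAO basis, by charge the IAO charge, at B3LYP-D3(BJ)/def2-SVP. The transition state is central in both paths. Looking at the breaking bond and its two carbons, the two paths are about the same in the share of its change in bond order that C7-C5 has made, the charge on C7 and the charge on C5, all at the transition state.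

Turning to the product sides, the reaction energy in electronic energy between the separate, relaxed molecules of the two sides at ωB97M-V/def2-TZVP//B3LYP-D3(BJ)/def2-SVP in the gas phase on the E-alkene path, 5.5 kcal/mol, and that on the Z-alkene path, 5.4 kcal/mol, are about the same.

And once more for the barriers, the barrier in electronic energy above the reactant at its lowest located minimum at B3LYP-D3(BJ)/def2-SVP in the gas phase on the Z-alkene path, 24.1 kcal/mol, is lower than that on the E-alkene path, 35.2 kcal/mol.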